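Let me begin with what the forecaster could see, and what not. It saw the two drawn molecules, the product, the list of bonds that change, and the question. It saw no energy, no length and no bond order from the calculation.

You can read the same things off the drawings. The whole step is `C[N:1]=[O:4].C[N:6](C)[CH3:2]>>C[N:1]([O:4][CH3:2])[N:6](C)C`, and partner A is `C[N:6](C)[CH3:2]`, which bears C2 and N6, and partner B is `C[N:1]=[O:4]`, which bears N1 and O4. The amine nitrogen N6 carries three methyl groups, and C2 is the carbon of one of them. N6-N1 forms and C2-O4 forms, while C2-N6 breaks. The nitrogen-oxygen double bond N1-O4 drops to a single bond in the drawn product. The four reacting atoms N6, N1, O4 and C2 close a ring of four atoms at the transition state.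

What did the forecaster make of that ring? The forecaster reasoned that the methyl carbon would have to pass between two atoms only two bonds apart. It thought that the linear passage a methyl transfer prefers would be closed to it, so that a bent, front-side passage would be forced. The forecaster judged such a shift to be costly and expected no relief from the methyl groups. It reasoned that the nitroso nitrogen would help the nitrogen-nitrogen bond to start, but that the oxygen would be a poor nucleophile toward carbon. A high barrier was therefore expected, above what a simple nucleophilic attack would need.

And the place of the transition state? The forecaster assumed a roughly balanced step and inferred that the transition state would sit near the midpoint of the path. It pictured the methyl carbon about equally distant from its old and its new neighbour, and it expected the breaking bond to be slightly the shorter of the two.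

Now to the calculation, geometry before energy. How long is the bond that breaks? The optimised structures have C2-N6 measuring 1.45 Å at the reactant end of the path, and at the saddle point you find C2-N6 measuring 2.03 Å at the transition state. On this bond, the forecast of 1.98 Å for C2-N6 was 0.05 Å too short, which counts as a hit. The new bond to oxygen comes next, with C2-O4 measuring 2.10 Å. The forecast of 2.05 Å for C2-O4 was 0.05 Å too short, which counts as a hit.

How far have the bonds come? A convention is needed here: by bond order is meant the Wiberg bond order in the IAO basis, by charge the IAO charge, at B3LYP-D3(BJ)/def2-SVP. N6-N1 stands at 93% of its change in bond order at the transition state, whereas C2-O4 stands at 44% of its change in bond order. For the bond to the amine nitrogen, C2-N6 stands at 55% of its change in bond order. Over all of them, the three forming and breaking bonds have made 64% of their change in bond order on average. As to where that puts the saddle point, the blind forecast that the transition state would be central does not hold: this is a late transition state.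

How high is the climb? Note the convention once: energies are given in electronic energy at ωB97M-V/def2-TZVP//B3LYP-D3(BJ)/def2-SVP in the gas phase, unless something else is named, and a barrier is counted from the complex of the two partners. The computed path has a 71.0 kcal/mol barrier in electronic energy above the complex of the two partners at ωB97M-V/def2-TZVP//B3LYP-D3(BJ)/def2-SVP in the gas phase. Set against that number, the blind forecast of 44.0 kcal/mol for the barrier in electronic energy above the complex of the two partners at ωB97M-V/def2-TZVP//B3LYP-D3(BJ)/def2-SVP in the gas phase was 27.0 kcal/mol too low.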